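Study notes on one step, structures up front: `O=[C:6](O)[N:4]1C[C:7](=[N:9]O)C1>>O=[C:6](O)[N:9](O)[C:7]12C[N:4]1C2`. The reactant `O=[C:6](O)[N:4]1C[C:7](=[N:9]O)C1` is built on a four-membered ring made of N4, C7 and two methylene carbons. N4 is the ring nitrogen, and it carries a carboxylic acid group through C6, with the carbonyl oxygen and the hydroxyl oxygen both on C6. That puts a carbamic acid on the ring. C7 stands across the ring from N4, with a methylene carbon on each side. Its partner outside the ring is N9, joined to it by a double bond. N9 carries a hydroxyl group, and this end of the molecule is an oxime. Steps of two public data sets, computed anew, with the same pattern of forming, breaking and order-changing bonds between the same elements make up its class.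

Now the bonds, all in the same step. N4-C6 breaks, and the carboxylic acid group is lost from the ring nitrogen. C6-N9 forms, and the oxime nitrogen now holds that group, with both oxygens still on C6. N4-C7 forms across the ring, joining the two atoms that were opposite each other in the reactant. C7-N9 drops to a single bond. The methylene carbons and the hydroxyl group on N9 keep their bonds as drawn. At the saddle point the reacting atoms N4, C6, N9 and C7 form a ring of four atoms. What is new in the product `O=[C:6](O)[N:9](O)[C:7]12C[N:4]1C2`: two three-membered rings sharing the N4-C7 bond, each with one methylene carbon, and C7 now bearing four single bonds, one of them to N9, which bears C6 and its hydroxyl group.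

Electronic energies in the gas phase, barriers from the minimum at the reactant end of the path; both levels on geometries from B3LYP-D3(BJ)/def2-SVP. The barrier of this step: 79.0 kcal/mol at M06-2X/def2-TZVP; 81.3 kcal/mol at ωB97M-V/def2-TZVP; the move, +2.3 kcal/mol. In its class, 101 steps computed alike, the same change comes to -0.8 kcal/mol in the median and to between -1.9 kcal/mol and +0.4 kcal/mol in eight of ten: this step lies over the upper end of that span. A next step of this class computed alike: its barrier at M06-2X/def2-TZVP plus the class's median, give or take 1.2 kcal/mol, is what to expect at ωB97M-V/def2-TZVP: it held in eight of ten or more of these steps. On this step itself 79.0 kcal/mol with the median added gives 78.2 kcal/mol, 3.1 kcal/mol from the 81.3 kcal/mol at ωB97M-V/def2-TZVP: outside that allowance; without the median added the miss is 2.3 kcal/mol; this step is itself among the 101 steps counted.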